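`COC[N:9]=[N+:4]=[N-:1].CC[C:5](C)=[CH2:8]>>CC[C@:5]1(C)[N:9](COC)[N:4]=[N:1][CH2:8]1`

An azide that bears a methoxymethyl group meets an alkene whose substituted carbon holds a methyl and an ethyl group. As drawn, N9-C5 forms and N1-C8 forms, and a ring of three nitrogens and two carbons closes. Is it the central nitrogen of the azide group whose charge changes most on the way to the transition state?

For the names of the two molecules, partner A is `COC[N:9]=[N+:4]=[N-:1]`, which bears N1, N4 and N9, and partner B is `[CH2:8]=[C:5](C)CC`, which bears C5 and C8. In the calculation, at the reactant end of the path the two partners lie side by side in one complex.

The IAO charges on the labelled atoms, at B3LYP-D3(BJ)/def2-SVP, in e, each at the reactant end of the path, at the transition state and at the product end: N9 -0.31, -0.25, -0.13; N4 0.33, 0.18, -0.03; N1 -0.18, -0.17, -0.20; C5 0.04, 0.08, 0.11; C8 -0.33, -0.31, -0.17.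

N4 is the middle nitrogen of the azide group, drawn with a formal positive charge between N9 and N1, and among the labelled atoms N4 has become more negative by 0.15 e on the way to the transition state, more than any other.

The Wiberg bond orders (IAO basis, at B3LYP-D3(BJ)/def2-SVP) of the bonds that change, again at the reactant end of the path, the transition state and the product end: N9-C5 0.00, 0.27, 0.93; N1-C8 0.00, 0.37, 1.00; N9-N4 1.52, 1.42, 1.16; C5-C8 1.91, 1.53, 0.97; N4-N1 2.31, 2.07, 1.80.

The synchronicity at the transition state is 0.87: it is counted only over the bonds that form or break (N9-C5 and N1-C8), not over those that only change their order, and 1 would mean that all of them have gone through the same share of their change in bond order.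

The transition state has a single imaginary frequency of 360i cm-1; of the stretching of the two forming bonds in that mode N1-C8 makes up the largest share, 65%.

The azide group of partner A is drawn as a chain of three nitrogens and ends as part of the ring, while the double bond of partner B becomes a ring bond; to reach its shape at the transition state partner A needs 23.1 kcal/mol of electronic energy and partner B 7.8 kcal/mol at B3LYP-D3(BJ)/def2-SVP in the gas phase: the larger part of the distortion is partner A's. Between the azide nitrogens and the alkene carbons the calculation finds an electronic interaction energy of -17.2 kcal/mol between the two distorted partners at the transition state at B3LYP-D3(BJ)/def2-SVP in the gas phase.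

Added up over the changing bonds that end at one atom, the Wiberg orders at the reactant end of the path, at the transition state and at the product end come to: N4 (N9-N4 and N4-N1): 3.83, 3.49, 2.96, at the transition state neither lowest nor highest by as much as 0.10.

For the closing of the ring between the azide group and the alkene carbons the computed result is a barrier in electronic energy above the separated molecules at ωB97M-V/def2-TZVP//B3LYP-D3(BJ)/def2-SVP in the gas phase that comes to 20.8 kcal/mol.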